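I start with what is drawn, and I read it atom by atom. Here is the step: `O=C1CC[N+:2](=[CH2:1])[N-:5]1.COC(=O)C[C:8]#[C:3]C>>COC(=O)C[C:8]1=[C:3](C)[N:5]2C(=O)CC[N:2]2[CH2:1]1`. The first molecule on the left holds a ring of five atoms. The ring contains N2, N5, a carbonyl carbon and two methylene groups. N5 is bonded to N2 and to the carbonyl carbon. N5 carries the negative formal charge. N2 carries the positive one. C1 is a methylene end outside the ring, double-bonded to N2. The second molecule is an alkyne, with C3 and C8 as its triple-bonded carbons. C3 carries a methyl group. C8 carries a methylene group, and that group carries the ester group. Neither alkyne carbon carries a hydrogen.

Now the right side. Two bonds form: C1-C8 and N5-C3. C1-N2 drops to a single bond. C8-C3 goes from triple to double as drawn. The methyl group stays on C3 and the ester chain stays on C8. The product holds two rings of five atoms, and they share the bond between the two nitrogens. It has no formal charges as drawn.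

As drawn, from left to right, this step is a 1,3-dipolar cycloaddition of an azomethine imine to an alkyne.

Now I want the path itself, so I fix the terms. Unless the sentence names something else, read every energy as electronic energy at B3LYP-D3(BJ)/def2-SVP in the gas phase and every barrier as measured from the complex of the two partners. The charges are IAO charges and the bond orders are of Wiberg's kind, in the IAO basis.

I start at the reactant end and look at C1-C8 and N5-C3. The point at 1% of the stretch of the path in which the bonds change has an electronic energy at B3LYP-D3(BJ)/def2-SVP in the gas phase of 7.0 kcal/mol above the complex of the two partners, with 2.66 Å for C1-C8 (bond order 0.06), 2.65 Å for N5-C3 (0.05).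

Where does the transition state lie? The transition state is reached at 35% of the stretch of the path in which the bonds change.

How high is it? The climb comes out as a barrier of 14.8 kcal/mol above the complex of the two partners, in electronic energy at B3LYP-D3(BJ)/def2-SVP in the gas phase. Beside it stands a barrier of 17.7 kcal/mol above the complex of the two partners, in electronic energy at ωB97M-V/def2-TZVP//B3LYP-D3(BJ)/def2-SVP in the gas phase.

How far have the two forming bonds come at that point? The two forming bonds have made 29% of their change in bond order at the transition state, on average: by that measure (under 40% early, over 60% late) it is early; where it lies on the way, in per cent of the stretch, is another measure. The path runs in one stage.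

I commit to that and go on to the two new bonds, C1-C8 and N5-C3. The point at 99% of the stretch of the path in which the bonds change has an electronic energy at B3LYP-D3(BJ)/def2-SVP in the gas phase of 31.9 kcal/mol below the complex of the two partners, with 1.53 Å for C1-C8 (bond order 0.98), 1.52 Å for N5-C3 (0.97).

From the point at 99% of that stretch the energy has 17.7 kcal/mol yet to fall to the minimum at the product end of the path. The calculation gives a reaction energy that comes to -49.6 kcal/mol between the minima at the two ends of the path, in electronic energy at B3LYP-D3(BJ)/def2-SVP in the gas phase.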